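How high is the barrier of this step, and what do I allow for on a next step of its kind?

Begin with the groups on the reacting atoms, as the drawing has them: `Clc1ccccc1C[S:7][O:2][CH2:4][C:5]#[CH:3]>>Clc1ccccc1C[S@@:7]([CH:3]=[C:5]=[CH2:4])=[O:2]`. As drawn, from left to right, this step is a [2,3]-sigmatropic rearrangement of a propargylic sulfenate to an allenyl sulfoxide.

On the left, sulfur S7 has two neighbours. One is the methylene of a benzyl group, whose benzene ring carries a chlorine on the ring carbon next to the one that bears that methylene. The other is O2, joined to S7 by a single bond. O2 is also joined by a single bond to C4, a methylene carbon with two hydrogens. C4 stands on C5, and C5 is joined by a triple bond to C3, the terminal carbon, which carries one hydrogen. The benzyl group and its chlorine lie outside the list of changing bonds.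

Now go through the bonds that change. S7 and C3 stand apart in the reactant, and the new bond C3-S7 forms. C4-O2 breaks. C5-C4 rises to a double bond, and O2-S7 rises to a double bond as well. C3-C5 goes from a triple bond to a double bond. At the saddle point the reacting atoms form a ring of five atoms: S7, O2, C4, C5 and C3.

The product, `[CH2:4]=[C:5]=[CH:3][S@@:7](=[O:2])Cc1ccccc1Cl`, is new in its allene, a row of C3, C5 and C4 with a terminal methylene at C4 and sulfur on C3. S7 now bears three groups and is drawn as a stereocentre.

Geometries from B3LYP-D3(BJ)/def2-SVP; on them electronic energies in the gas phase, barriers from the reactant at its lowest located minimum. This step's barrier is 20.5 kcal/mol at B3LYP-D3(BJ)/def2-SVP and 23.3 kcal/mol at ωB97M-V/def2-TZVP: it moves by +2.8 kcal/mol. Its class, 65 steps computed alike, has a median of +1.4 kcal/mol for that change, with eight of ten from 0.0 kcal/mol to +2.8 kcal/mol: this step lies at the upper edge of that span. For a next step of this class computed alike: add the class's median to the barrier at B3LYP-D3(BJ)/def2-SVP and allow for 1.4 kcal/mol: in eight of ten or more of these steps the sum lay that near the barrier at ωB97M-V/def2-TZVP. On this step itself 20.5 kcal/mol with the median added gives 21.9 kcal/mol, 1.4 kcal/mol from the 23.3 kcal/mol at ωB97M-V/def2-TZVP: within that allowance; without the median added the miss is 2.8 kcal/mol; this step is itself among the 65 steps counted.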